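What can be read off before any energy is named? The 3-chlorophenyl member is drawn as `C[N+:9](=[CH2:5])[CH2-:6].Clc1cccc([C:7]#[CH:8])c1>>C[N:9]1[CH2:5][CH:8]=[C:7](c2cccc(Cl)c2)[CH2:6]1`. In `[CH2:5]=[N+:9]([CH2-:6])C`, N9 carries a methyl group and a formal positive charge, C5 is double-bonded to it, and C6 is a methylene end with a formal negative charge. In `[CH:8]#[C:7]c1cccc(Cl)c1`, the triple bond joins C8, which bears a hydrogen, to C7, which bears the aryl ring directly. The cyanomethyl member is drawn as `C[N+:9](=[CH2:5])[CH2-:6].N#CC[C:7]#[CH:8]>>C[N:9]1[CH2:5][CH:8]=[C:7](CC#N)[CH2:6]1`. There C7 bears a methylene that carries the cyano group. Two bonds form, C5-C8 and C6-C7, and a ring of five atoms closes. The varied group therefore sits on C7, an atom of a forming bond.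

What might that one change do? The forecaster reasoned that the alkyne with the lower-lying empty orbital would have the smaller barrier. It reasoned that the aryl ring would lower that orbital through conjugation and that the meta chlorine would lower it slightly further. The cyano group was thought to act only inductively through the methylene. The forecaster expected the 3-chlorophenyl member to have the lower barrier. It expected a damped gap, since the inductive pull of the cyano group would partly compensate.

Unless something else is named, barriers are counted from the separated molecules and given in electronic energy, in the gas phase, at ωB97M-V/def2-TZVP//B3LYP-D3(BJ)/def2-SVP. As to which member comes out below the other, the blind forecast that the 3-chlorophenyl member would have the lower barrier does not hold: the barrier in electronic energy above the separated molecules at ωB97M-V/def2-TZVP//B3LYP-D3(BJ)/def2-SVP in the gas phase for the 3-chlorophenyl member, -1.3 kcal/mol, is higher than that for the cyanomethyl member, -3.7 kcal/mol. The blind forecast of 1.5 kcal/mol for the gap by which the 3-chlorophenyl member would lie below the other, both barriers taken in electronic energy above the separated molecules at ωB97M-V/def2-TZVP//B3LYP-D3(BJ)/def2-SVP in the gas phase, came out 3.9 kcal/mol too large. With the group on C7 as the one change between the members, the barrier in electronic energy above the separated molecules at ωB97M-V/def2-TZVP//B3LYP-D3(BJ)/def2-SVP in the gas phase of the 3-chlorophenyl member lies 2.4 kcal/mol above that of the cyanomethyl member.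

What has to be known next is how each transition state is built. For the bonds, the bond orders are of Wiberg's kind, in the IAO basis, at B3LYP-D3(BJ)/def2-SVP. The varied group sits on C7. The bond to ask about is C6-C7, then C5-C8. The two members are about the same in the mean share of their change in bond order that the two forming bonds have made, the share of its change in bond order that C5-C8 has made and the share of its change in bond order that C6-C7 has made, all at the transition state. Within the cyanomethyl member, C5-C8 and C6-C7 are about equally far along at the transition state of the cyanomethyl member. How evenly do the two bonds change in each member? The synchronicity at the transition state of the 3-chlorophenyl member, 0.77, is smaller than that at the transition state of the cyanomethyl member, 0.99. And where on the path does the saddle point stand? The transition state is early in both members.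

Where does the step end? The triple bond between C7 and C8 is drawn double in the product, the double bond between C5 and N9 is drawn single, and N9 has lost its formal charge. The reaction energy in electronic energy between the separate, relaxed molecules of the two sides at ωB97M-V/def2-TZVP//B3LYP-D3(BJ)/def2-SVP in the gas phase for the cyanomethyl member, -90.6 kcal/mol, is lower than that for the 3-chlorophenyl member, -87.9 kcal/mol.

One question remains for a sceptic: what does the method of the geometries say of the two barriers? The barrier in electronic energy above the separated molecules at B3LYP-D3(BJ)/def2-SVP in the gas phase for the 3-chlorophenyl member, -4.6 kcal/mol, is higher than that for the cyanomethyl member, -6.3 kcal/mol.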